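The groups on the reacting atoms can be read straight off the drawing: `Br/[CH:3]=[CH:5]/[CH:6]=[CH2:9].C1CC1[CH:2]=[O:7]>>Br[C@H:3]1[CH:5]=[CH:6][CH2:9][C@@H:2](C2CC2)[O:7]1`. As drawn, from left to right, this step is a hetero-Diels-Alder reaction of a diene with a heterodienophile. The diene, `[CH2:9]=[CH:6]/[CH:5]=[CH:3]/Br`, is a chain of four carbons, C3, C5, C6 and C9. Its terminal carbon C3 carries a bromine and one hydrogen, and its other terminal carbon, C9, is a plain methylene end. The inner carbons C5 and C6 each carry one hydrogen and no other group. The double bond next to the bromine is drawn trans. The partner, `[O:7]=[CH:2]C1CC1`, is an aldehyde: its carbonyl carbon C2 carries one hydrogen and a cyclopropyl group, and its oxygen O7 carries nothing else.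

Two bonds form in this step. C9-C2 is a new bond from the methylene end to the carbonyl carbon, and C3-O7 is a new bond from the bromine-bearing carbon to the oxygen. In the same step, C5-C3 drops to a single bond, C9-C6 drops to a single bond and C2-O7 drops to a single bond, while C6-C5 rises to a double bond. The carbon-bromine bond and the cyclopropyl group are drawn intact on both sides. At the transition state the reacting atoms form a ring of six atoms, and its shape is endo.

The product, `Br[C@H:3]1[CH:5]=[CH:6][CH2:9][C@@H:2](C2CC2)[O:7]1`, holds a new six-membered ring with one oxygen in it. There, C3 bears the bromine and O7, C2 bears the cyclopropyl group and O7, and both carbons are drawn as stereocentres.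

Electronic energies in the gas phase, barriers from the separated molecules; both levels on geometries from B3LYP-D3(BJ)/def2-SVP. +2.8 kcal/mol: by so much this step's barrier moves from B3LYP-D3(BJ)/def2-SVP, 24.3 kcal/mol, to B3LYP-D3(BJ)/def2-TZVP, 27.1 kcal/mol. Eight of ten of the 638 steps of its class computed alike show a move between +3.0 kcal/mol and +4.9 kcal/mol, with a median of +3.9 kcal/mol: this step lies under the lower end of that span. Add the class's median to a barrier at B3LYP-D3(BJ)/def2-SVP: in eight of ten or more of these steps the sum lay within 1.0 kcal/mol of the barrier at B3LYP-D3(BJ)/def2-TZVP; on a next step of the class allow for as much. Tried on this step: 28.2 kcal/mol expected, 27.1 kcal/mol found at B3LYP-D3(BJ)/def2-TZVP: off by 1.1 kcal/mol, outside the allowance.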